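How high is the barrier of the step `C[C:2](=O)[C@@:9]1(C)[CH:8]=[CH:5][C:7](Cl)=[CH:1]1>>C[C:2](=O)[C@@H:8]1[C:9](C)=[CH:1][C:7](Cl)=[CH:5]1`, and what does its transition state look like?

Seeing the structures, the forecaster thought that the carbonyl carbon C2 could bind the ring carbons C9 and C8 at once through its empty pi orbital, in a bridged and delocalised transition state.

The step drawn here, read from left to right, is a [1,5]-sigmatropic shift of an acyl group around a cyclopentadiene ring.

The drawing can be read atom by atom. The reactant has a five-membered ring in which C9 is joined to C8 and C1 and carries both the methyl group and the acetyl group. C2 is the carbonyl carbon of that acetyl group and keeps its oxygen and its own methyl group throughout. C8 bears one hydrogen, and the chlorine sits on C7. In the same step C2-C9 breaks and C2-C8 forms. C9-C1 rises to a double bond, and C5-C7 rises to a double bond. C8-C5 drops to a single bond, and C7-C1 drops to a single bond. The ring stays five-membered, and in the product C8 carries the acetyl group and one hydrogen, while C9 keeps its methyl group on a ring double bond.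

The forecaster reasoned that the carbonyl oxygen could tolerate a partial negative charge on the migrating group. It reasoned that the ring would meanwhile carry diene-like positive character. The forecaster concluded that this delocalised bridge should hold the barrier down. The bridged geometry was expected to keep the transition state near the middle of the path. The forecaster pictured a nearly symmetric bridge, with C2-C9 expected to be somewhat shorter than C2-C8.

How long are the two bonds at C2? The calculation puts the breaking bond at a C2-C9 distance of 1.55 Å at the reactant end of the path, and then at a C2-C9 distance of 1.99 Å at the transition state. The forecast of 2.12 Å for C2-C9 was 0.13 Å too long, which counts as a hit. The optimised structure of the transition state has a C2-C8 distance of 1.98 Å, and the path ends with a C2-C8 distance of 1.54 Å at the product end of the path. The blind forecast of 2.22 Å for C2-C8 at the transition state was 0.24 Å too long. C2-C8 at the transition state, 1.98 Å, and C2-C9, 1.99 Å, are about the same.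

The electrons come next. By bond order is meant the Wiberg bond order in the IAO basis, by charge the IAO charge, at B3LYP-D3(BJ)/def2-SVP. At the reacting carbon the computed structure has C2-C8 with a bond order of 0.38 at the transition state and C2-C9 with a bond order of 0.37. Around the ring stand C9-C1 with a bond order of 1.33 and C5-C7 with a bond order of 1.38. Beside them stand C8-C5 with a bond order of 1.38 and C7-C1 with a bond order of 1.41.

How far has each bond come? C2-C8 stands at 39% of its change in bond order, and C2-C9 stands at 60% of its change in bond order. On average the two forming and breaking bonds stand at 49% of their change in bond order. The blind forecast that the transition state would be central holds: the transition state is central. The path runs in one stage.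

What remains is the energy of the step. Energies are given in free energy (low modes after Grimme, 1 M) at B3LYP-D3(BJ)/def2-TZVP//B3LYP-D3(BJ)/def2-SVP in the gas phase, unless something else is named, and a barrier is counted from the minimum at the reactant end of the path. The step comes with a reaction energy of -3.0 kcal/mol in free energy (low modes after Grimme, 1 M) between the minima at the two ends of the path at B3LYP-D3(BJ)/def2-TZVP//B3LYP-D3(BJ)/def2-SVP in the gas phase.

What does a continuum solvent do to the climb? Going from the gas phase to the SMD (solvation model based on density) continuum model of acetonitrile at B3LYP-D3(BJ)/def2-SVP, in electronic energy, lowers the barrier, counted from the reactant at its lowest located minimum, by 2.3 kcal/mol. Going from the gas phase to the SMD (solvation model based on density) continuum model of toluene at B3LYP-D3(BJ)/def2-SVP, in electronic energy, moves the barrier, counted from the reactant at its lowest located minimum, by 0.9 kcal/mol, which counts as about the same.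

Now the barrier itself. On the geometries optimised at B3LYP-D3(BJ)/def2-SVP, the saddle point's and those of the minima on both sides, the barrier in free energy (low modes after Grimme, 1 M) above the minimum at the reactant end of the path in the gas phase comes to 21.4 kcal/mol at B3LYP-D3(BJ)/def2-SVP, 21.9 kcal/mol at B3LYP-D3(BJ)/6-31G(d), 23.2 kcal/mol at M06-2X/def2-TZVP, 24.8 kcal/mol at ωB97X-D/6-311+G(d,p) and 22.0 kcal/mol at B3LYP-D3(BJ)/def2-TZVP. The blind forecast of 23.0 kcal/mol for the barrier in free energy (low modes after Grimme, 1 M) above the minimum at the reactant end of the path at B3LYP-D3(BJ)/def2-TZVP//B3LYP-D3(BJ)/def2-SVP in the gas phase was 1.0 kcal/mol too high, which counts as a hit.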